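Let us start with what sits on the reacting atoms in `Cl[C:9]([CH:5]=[CH2:6])=[CH2:4].O=[N+]([O-])/[CH:2]=[CH:1]/C(F)(F)F>>O=[N+]([O-])[C@@H:2]1[CH2:6][CH:5]=[C:9](Cl)[CH2:4][C@H:1]1C(F)(F)F`. C4 and C6 are the two methylene ends of the first molecule, and the chlorine stands on C9, right beside C4. In the second molecule, the double bond C2-C1 carries the nitro group on C2 and the trifluoromethyl group on C1. We see that C6-C2 and C4-C1 are the two bonds that form, so a ring of six atoms closes. On the board, C5-C9 rises to a double bond, C2-C1 drops to a single bond, and C6-C5 and C9-C4 drop to single bonds as well.

The step drawn here, read from left to right, is a Diels-Alder reaction.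

We are looking at the exo saddle point, where the reacting atoms form a ring of six.

What should we expect from these structures alone? The forecaster reasoned that the nitro group would be a strong acceptor and that the trifluoromethyl group would reinforce the electron deficiency of the alkene. It expected the chlorine to deactivate the diene only weakly. The forecaster thought that this polarization would lower the barrier, and it judged that the s-cis form would cost a little. The forecaster reasoned that trading two pi bonds for two new single bonds would be strongly downhill. It expected the loss of conjugation between the nitro group and the alkene to temper that.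

Now we need a number for the climb. Energies are given in electronic energy at ωB97M-V/def2-TZVP//B3LYP-D3(BJ)/def2-SVP in the gas phase and a barrier is counted from the separated molecules, unless something else is named. Here the step asks for a barrier of 12.8 kcal/mol in electronic energy above the separated molecules at ωB97M-V/def2-TZVP//B3LYP-D3(BJ)/def2-SVP in the gas phase. The blind forecast of 18.0 kcal/mol for the barrier in electronic energy above the separated molecules at ωB97M-V/def2-TZVP//B3LYP-D3(BJ)/def2-SVP in the gas phase came out 5.2 kcal/mol too high.

Let us now keep the geometries and vary only the method. Set side by side, on the geometries optimised at B3LYP-D3(BJ)/def2-SVP, the saddle point's and those of the minima on both sides, the barrier in electronic energy above the separated molecules in the gas phase comes to 4.8 kcal/mol at B3LYP-D3(BJ)/def2-SVP, 14.8 kcal/mol at B3LYP/6-31G(d), 11.4 kcal/mol at M06-2X/def2-TZVP, 9.4 kcal/mol at ωB97X-D/def2-SVP and 12.8 kcal/mol at ωB97M-V/def2-TZVP. We can take the shifts one at a time. Going from B3LYP-D3(BJ)/def2-SVP to B3LYP/6-31G(d)//B3LYP-D3(BJ)/def2-SVP, in electronic energy in the gas phase, raises the barrier, counted from the separated molecules, by 10.0 kcal/mol. Likewise, going from B3LYP-D3(BJ)/def2-SVP to M06-2X/def2-TZVP//B3LYP-D3(BJ)/def2-SVP, in electronic energy in the gas phase, raises the barrier, counted from the separated molecules, by 6.6 kcal/mol. And going from B3LYP-D3(BJ)/def2-SVP to ωB97X-D/def2-SVP//B3LYP-D3(BJ)/def2-SVP, in electronic energy in the gas phase, raises the barrier, counted from the separated molecules, by 4.6 kcal/mol.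

Where does the step lead? The path ends with a reaction energy of -46.5 kcal/mol in electronic energy between the minima at the two ends of the path at B3LYP-D3(BJ)/def2-SVP in the gas phase. The calculation finds a reaction energy of -48.9 kcal/mol in electronic energy between the minima at the two ends of the path at ωB97M-V/def2-TZVP//B3LYP-D3(BJ)/def2-SVP in the gas phase. The two sides show a reaction energy of -55.1 kcal/mol in electronic energy between the separate, relaxed molecules of the two sides at ωB97M-V/def2-TZVP//B3LYP-D3(BJ)/def2-SVP in the gas phase. The blind forecast of -35.0 kcal/mol for the reaction energy in electronic energy between the separate, relaxed molecules of the two sides at ωB97M-V/def2-TZVP//B3LYP-D3(BJ)/def2-SVP in the gas phase came out 20.1 kcal/mol too high.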